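The structures as drawn place two groups on one benzene ring, and one of those groups holds the reacting atoms: `CC(C)c1ccc[c:6]([N+:1]#[C-:5])c1>>CC(C)c1ccc[c:6]([C:5]#[N:1])c1`. As drawn, from left to right, this step is a rearrangement of an isocyanide to a nitrile.

In the reactant, the isocyanide group is attached to ring carbon C6 through its nitrogen, N1, and it ends in the carbon C5. A triple bond joins N1 and C5. N1 carries a formal positive charge and C5 a formal negative charge, and these two charges cancel, leaving the molecule neutral. The ring neighbours of C6 are two carbons, each bearing a hydrogen atom. The second group on the ring is an isopropyl group, bound through its central carbon. One ring carbon stands between the carbon bearing this group and C6, which gives the two groups a meta arrangement on the six-membered ring.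

The isopropyl group carries no labelled atom, and it stands on the same ring carbon in both structures. The ring also keeps all six of its carbons, and the two species are isomers. Two bonds change between the two sides of the arrow. The C6-N1 bond breaks, and the C6-C5 bond forms. The triple bond between N1 and C5 is drawn on both sides. In the product, C6 bears C5, N1 stands at the end of the cyano group, and both of these atoms are free of formal charge.

On geometries from B3LYP-D3(BJ)/def2-SVP throughout: electronic energies in the gas phase, with barriers from the reactant at its lowest located minimum. At B3LYP/def2-SVP this step's barrier is 41.9 kcal/mol, at B3LYP-D3(BJ)/def2-SVP 42.1 kcal/mol: a move by +0.2 kcal/mol. The class's own record, 192 steps computed alike: a median move of +0.2 kcal/mol, eight of ten from -0.1 kcal/mol to +0.4 kcal/mol: this step lies inside that span. The class's median move, +0.2 kcal/mol, is small: what counts on a next step of this class computed alike is the allowance: the barrier at B3LYP/def2-SVP with the median added came within 0.3 kcal/mol of the barrier at B3LYP-D3(BJ)/def2-SVP in eight of ten or more of these steps. For this step too the sum came within the allowance: 42.1 kcal/mol, 0.0 kcal/mol from its barrier at B3LYP-D3(BJ)/def2-SVP.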